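Look at the groups on the reacting atoms. In `C[C@:6]1(c2ccc(Cl)cc2)[CH:1]=[CH:2][S:7]1`, C6 carries a methyl group and a para-chlorophenyl group, and it is the one saturated carbon of the ring. Its two ring bonds go to S7 and to C1. C1 and C2 are joined by a double bond, each of them bears one hydrogen, and C2 is bonded to S7 on its other side. The ring holds four atoms, C6, C1, C2 and S7, with the sulfur bearing no substituent, and C6 is a stereocentre as drawn. The whole reaction is `C[C@:6]1(c2ccc(Cl)cc2)[CH:1]=[CH:2][S:7]1>>C/[C:6](c1ccc(Cl)cc1)=[CH:1]/[CH:2]=[S:7]`.

As drawn, from left to right, this step is a four-electron ring opening of a 2H-thiete.

One ring bond breaks, S7-C6, and the ring is open. C1-C6 rises to a double bond. C2-C1 drops to a single bond. S7-C2 rises to a double bond. What is new in the product `C/[C:6](=[CH:1]/[CH:2]=[S:7])c1ccc(Cl)cc1` is an open chain with a thioaldehyde end: S7 is now a terminal sulfur, doubly bonded to C2, and C6 is an alkene carbon bearing the methyl and para-chlorophenyl groups. The drawing places C2 trans to the methyl group across C1-C6.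

Both barriers start from the reactant at its lowest located minimum; B3LYP-D3(BJ)/def2-SVP is the level of geometries, harmonic frequencies and energies alike; the gas is ideal, 1 atm, 298.15 K; in this class one molecule passes through the saddle point. Zero-point energy, thermal enthalpy and entropy all change on the way up; the first two changes, and minus the temperature times the third, make the electronic barrier a free energy of activation. A correction of -1.8 kcal/mol leads from this step's barrier of 19.6 kcal/mol in electronic energy to 17.8 kcal/mol in free energy. Taken alone the entropy term amounts to -0.3 kcal/mol; with one molecule, translation is kept and rotation nearly so, and what changes is vibration. The class is counted over 106 steps: their median correction is -1.2 kcal/mol, and four in five of them fall between -1.9 kcal/mol and -0.5 kcal/mol; the step told here lies inside that range. Once 1.2 kcal/mol was taken off, the electronic barrier came within the margin, 0.7 kcal/mol, of the barrier in free energy in at least four of five counted steps; estimate a further step likewise. What the median correction gives here, 18.4 kcal/mol, misses the computed 17.8 kcal/mol by 0.6 kcal/mol: inside the margin. On the same geometries the more reliable ωB97M-V/def2-TZVP gives this step an electronic barrier of 28.4 kcal/mol.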